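The reactant `C/[CH:7]=[CH:4]/[CH:8]=[CH:3]/N` is an open chain of four reacting carbon atoms, C7, C4, C8 and C3, in that sequence. C7 carries a methyl group and a hydrogen atom. C3, at the other end of the chain, carries an amino group and a hydrogen atom. The two inner atoms, C4 and C8, bear hydrogen only. As drawn, the chain holds two double bonds with a single bond between them, and each double bond has the trans arrangement of its substituents.

The product `C[C@H:7]1[CH:4]=[CH:8][C@@H:3]1N` contains the same four carbon atoms, now as the members of a four-membered ring. The two chain ends are joined, so C3-C7 forms. C3-C8 drops to a single bond, C4-C7 drops to a single bond, and C8-C4 rises to a double bond. C7 and C3 become stereocentres, neighbours in the ring, with the methyl group on one and the amino group on the other. In the transition state the reacting atoms form a ring of four atoms, the same four that make up the ring of the product.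

The drawn structures leave several things open. Do the four bond changes run in one stage or in several? Where on the path does the transition state lie? How high is the barrier? How long is the new bond at a given point of the path, and what is its bond order there?

Some conventions come before any number. For the electronic structure, the bond orders are of Wiberg's kind, in the IAO basis and the charges are IAO charges. For the energies, the level is B3LYP-D3(BJ)/def2-SVP in the gas phase and the energies are given in electronic energy, unless something else is named; a barrier is counted from the minimum at the reactant end of the path.

On the course of the bond changes the calculation finds that along the path the bonds change in one stage. The bond to watch is the one between the two substituted chain ends. The calculation gives a point on the reactant side of the stretch: at 23% of the stretch of the path in which the bonds change the electronic energy at B3LYP-D3(BJ)/def2-SVP in the gas phase is 29.0 kcal/mol above the minimum at the reactant end of the path, with C3-C7 at 2.43 Å (bond order 0.18).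

The next thing to look for is the top of the profile. According to the calculation, the transition state lies at 54% of the stretch of the path in which the bonds change. By the measure of the bonds themselves, judged by how far the bond changes have come, the transition state is central. For the ring-closing bond alone, the calculation finds that C3-C7 is half changed at 53% of the stretch of the path in which the bonds change.

The height of the top is the next question. The calculation gives a barrier of 37.8 kcal/mol in electronic energy above the minimum at the reactant end of the path at B3LYP-D3(BJ)/def2-SVP in the gas phase. A single-point energy on the same geometries gives a barrier of 37.2 kcal/mol in electronic energy above the minimum at the reactant end of the path at ωB97M-V/def2-TZVP//B3LYP-D3(BJ)/def2-SVP in the gas phase.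

What remains is the product side of the path, where the contact between C3 and C7 is again the quantity to read. There the calculation finds that at 76% of the stretch of the path in which the bonds change the electronic energy at B3LYP-D3(BJ)/def2-SVP in the gas phase is 32.1 kcal/mol above the minimum at the reactant end of the path, with C3-C7 at 1.89 Å (bond order 0.78).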